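Let us put the step on the board and stay with it a while: `C[S:6]CC1CCC1.COC(=O)[CH2:2][Cl:5]>>COC(=O)[CH2:2][S@@+:6](C)CC1CCC1.[Cl-:5]`. On the left, S6 carries two carbon groups, a methyl group and a methylene group. That methylene group bears a four-membered carbon ring. In the other molecule, C2 is a methylene carbon with Cl5 on it and the ester group beside it. Neither molecule carries a formal charge as drawn. On the right, S6 holds three carbons, the methyl carbon, the methylene carbon of the ring side and C2, and it bears a formal positive charge. Cl5 stands alone as chloride with a formal negative charge. So S6-C2 forms and C2-Cl5 breaks. The step drawn here, read from left to right, is a bimolecular alkylation of a sulfide by an alkyl halide to a sulfonium salt.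

We have several things to ask of this one saddle point. How high is it? From where do we count it? How far does the number move when the method changes, and when the surrounding medium changes?

Before any number, we fix a convention: unless something else is named, an energy here is an electronic energy at ωB97M-V/def2-TZVP on geometries from B3LYP-D3(BJ)/ma-def2-SVP (with p functions on hydrogen) in a conductor-like polarizable continuum model of acetonitrile, and a barrier is counted from the separated molecules; the geometries were optimised in that medium too. On that footing, the calculation finds a barrier of 18.4 kcal/mol in electronic energy above the separated molecules at ωB97M-V/def2-TZVP//B3LYP-D3(BJ)/ma-def2-SVP (with p functions on hydrogen) in a conductor-like polarizable continuum model of acetonitrile.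

Now the starting point of the count. Our two molecules can also meet and form a complex, and that complex is a starting point of its own. Counted from there, the same saddle point has a barrier of 21.4 kcal/mol in electronic energy above the complex of the two partners at ωB97M-V/def2-TZVP//B3LYP-D3(BJ)/ma-def2-SVP (with p functions on hydrogen) in a conductor-like polarizable continuum model of acetonitrile. We can put the same question to the method that supplied the geometries. Counted from the complex of the two partners the barrier in electronic energy at B3LYP-D3(BJ)/ma-def2-SVP (with p functions on hydrogen) in a conductor-like polarizable continuum model of acetonitrile is 4.3 kcal/mol higher than counted from the separated molecules. The depth of the complex is no sharp number here: in a double-zeta basis close partners borrow each other's basis functions, and that lowers both the complex and the transition state by a few kcal/mol against the separated molecules.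

Let us turn the page and take up the method itself. What do the other methods make of this saddle point? Keeping the structures of the saddle point and of the minima on both sides as B3LYP-D3(BJ)/ma-def2-SVP (with p functions on hydrogen) gave them, the barrier in electronic energy above the separated molecules in a conductor-like polarizable continuum model of acetonitrile is 8.8 kcal/mol at B3LYP-D3(BJ)/ma-def2-SVP (with p functions on hydrogen), 18.5 kcal/mol at M06-2X/def2-TZVP, 14.2 kcal/mol at PBE0-D3(BJ)/def2-TZVP and 18.4 kcal/mol at ωB97M-V/def2-TZVP.

Then the surroundings, which we come to at the end of the list. The left side of the board is neutral, and the right side carries two opposite formal charges. How does the barrier respond when a continuum surrounds the molecules? Going from the gas phase to a conductor-like polarizable continuum model of dichloromethane at B3LYP-D3(BJ)/ma-def2-SVP (with p functions on hydrogen), both on the geometries optimised in a conductor-like polarizable continuum model of acetonitrile, in electronic energy, lowers the barrier, counted from the separated molecules, by 6.3 kcal/mol. For the medium of the geometries, going from the gas phase to a conductor-like polarizable continuum model of acetonitrile at B3LYP-D3(BJ)/ma-def2-SVP (with p functions on hydrogen), both on the geometries optimised in a conductor-like polarizable continuum model of acetonitrile, in electronic energy, lowers the barrier, counted from the separated molecules, by 7.2 kcal/mol. With the third continuum, going from the gas phase to a conductor-like polarizable continuum model of water at B3LYP-D3(BJ)/ma-def2-SVP (with p functions on hydrogen), both on the geometries optimised in a conductor-like polarizable continuum model of acetonitrile, in electronic energy, lowers the barrier, counted from the separated molecules, by 7.4 kcal/mol.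

Where does the step lead? The path ends with a -2.5 kcal/mol reaction energy in electronic energy between the minima at the two ends of the path at ωB97M-V/def2-TZVP//B3LYP-D3(BJ)/ma-def2-SVP (with p functions on hydrogen) in a conductor-like polarizable continuum model of acetonitrile. It also shows a -6.5 kcal/mol reaction energy in electronic energy between the minima at the two ends of the path at B3LYP-D3(BJ)/ma-def2-SVP (with p functions on hydrogen) in a conductor-like polarizable continuum model of acetonitrile.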